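The bonds that have to be made and broken, named by their atom labels, are read from the drawn reaction: `O=[C:8]=[CH2:9].CC(C(C)C)=[C:4]=[O:2]>>C/C(C(C)C)=[C:4]1\[CH2:9][C:8](=O)[O:2]1`. As drawn, from left to right, this step is a [2+2] cycloaddition of two ketenes to a 4-alkylidene beta-lactone (the diketene type). The left side holds two separate molecules. One is the parent ketene, with C9 as its methylene end and C8 as its central carbon. The other is a substituted ketene, with C4 as its central carbon and O2 as its oxygen; the far carbon of its cumulated chain bears a methyl group and an isopropyl group. The right side holds one molecule, the lactone. Two bonds are new there. C9-C4 forms between the methylene end of the parent ketene and the central carbon of the substituted ketene. C8-O2 forms between the central carbon of the parent ketene and the oxygen of the substituted ketene. These two bonds join the partners at both ends and close a four-membered ring of C4, C9, C8 and O2. C9-C8 drops to a single bond, and C4-O2 drops to a single bond. O2 becomes the ring oxygen of the lactone, and C8 becomes its carbonyl carbon. Among the reacting carbons, C9 carries two hydrogens and C8 carries none, while the methyl and isopropyl groups stand on the carbon next to C4. Each reaction energy is the difference between the separate, relaxed molecules of the two sides: what the product side has, less what the reactant side has; in this class two molecules become one; the level is B3LYP-D3(BJ)/def2-SVP in the gas phase, for geometries and harmonic frequencies too. The electronic reaction energy of this step, -30.5 kcal/mol, becomes -25.7 kcal/mol with zero-point energy: the correction amounts to +4.8 kcal/mol. Zero-point energy is what vibrations hold even at absolute zero; where two molecules join, part of their translation and rotation turns into new vibrations, which add to the product side's zero-point energy. Across all classes, over 22,029 computed steps in which two molecules become one (none larger than 28 non-hydrogen atoms), the corrections have their median at +4.5 kcal/mol; +3.4 kcal/mol to +5.6 kcal/mol holds four in five; so a step of no known class is estimated by its electronic reaction energy plus 4.5 kcal/mol, with 1.1 kcal/mol as the margin. That margin comes from the classes counted, most of them cycloadditions, and holds less often outside them. Among 134 counted steps of this class the median correction is +4.1 kcal/mol; +3.8 kcal/mol to +4.7 kcal/mol holds four in five; this step lies over that range. With the class known, add 4.1 kcal/mol to a further step's electronic reaction energy to get the one with zero-point energy, with a margin of 0.6 kcal/mol, as far as that range reaches from the median; a margin here is on the correction alone, not on the reaction energy's own accuracy. The coarser rule, worked on this step, gives -26.0 kcal/mol where the calculation has -25.7 kcal/mol: 0.3 kcal/mol apart, inside the coarser rule's margin of 1.1 kcal/mol. Worked with the class's median, -30.5 kcal/mol plus 4.1 kcal/mol comes to -26.4 kcal/mol, 0.7 kcal/mol from the computed -25.7 kcal/mol, outside the class's margin of 0.6 kcal/mol; of the two the rule by the count of molecules lands nearer.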